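A: The groups around the reacting atoms can be read off the drawing: `O=C(NC)c1cccc2OC[C@H](Cc12)[N:2](CCCCN1C(CC2(CC1=O)CCCC2)=O)CCC[CH2:5][Br:3]>>O=C(c1c2c(ccc1)OC[C@@H]([N+:2]1(CCCCN3C(=O)CC4(CCCC4)CC3=O)[CH2:5]CCC1)C2)NC.[Br-:3]`. N2 carries three carbon groups and bears no hydrogen. One is a ring carbon of the bicycle with the amide group. One is a four-carbon chain reaching a ring nitrogen flanked by two carbonyl groups. The third is a second four-carbon chain, with Br3 on its terminal carbon C5.

B: What sits on C5 apart from Br3?

A: It is a methylene carbon, joined to the rest of its chain. N2-C5 forms and C5-Br3 breaks. The product has a five-membered ring of one nitrogen and four carbons, that nitrogen has a formal positive charge, and bromide stands apart as an anion.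

B: So what kind of step is this?

A: As drawn, the step is a displacement of bromide by an amine of the same chain, which closes a ring.

B: What do those two bonds look like in the computed structures?

A: The reactant has a C5-Br3 distance of 1.96 Å in the path's first minimum. The saddle point shows lengths of 2.10 Å for N2-C5 and 2.48 Å for C5-Br3 at the transition state. The closed ring has an N2-C5 length of 1.54 Å at the path's product end.

B: What else describes the saddle point, besides lengths?

A: Note that bond orders are of Wiberg's kind, taken from GFN2-xTB. The saddle point carries an N2-C5 bond order of 0.29 in the transition structure, alongside a C5-Br3 bond order of 0.58.

B: How high is the step, and where does it come out?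

A: The energies and coordinates were taken from a neural network potential named OrbMol v2. Now to the energies: the scale is gas-phase electronic energy, from the reactant-side minimum, unless said otherwise. The climb comes out as a barrier of 26.0 kcal/mol. For the two sides of the step, the computation returns a 9.8 kcal/mol reaction energy, between the two end minima, with the products together as an ion pair. The path was followed from a single starting conformer. The potential approximates ωB97M-V with def2-TZVPD. The reaction energy is uphill only because nothing solvates the ions in the gas phase: in a polar solvent such a ring closure runs downhill, to the ammonium salt.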